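In `c1cncc(/[C:7](=[CH:9]/[CH:3]=[CH2:1])[CH:2]=[CH2:6])c1` a chain of six carbons runs from C1 through C3, C9, C7 and C2 to C6, and both ends are terminal methylene carbons. C7 carries a pyridyl ring, attached through a ring carbon that is not next to the nitrogen; the other chain atoms carry only hydrogen. In the product `c1cncc([C:7]2=[CH:2][CH2:6][CH2:1][CH:3]=[CH:9]2)c1` the bond C1-C6 forms, so a ring closes. C3-C9 rises to a double bond and C7-C2 rises to a double bond. C1-C3 drops to a single bond, C9-C7 drops to a single bond and C2-C6 drops to a single bond. No bond breaks.

The forecaster reasoned that the pyridyl group stays conjugated with the carbon chain on both sides of the step, and it reasoned that the nitrogen is too remote from the closing ends to take part. The closure was therefore expected to behave like that of the unsubstituted triene. The forecaster argued that the reactant would have to leave its extended lowest minimum for a compact shape at some cost. It reasoned that the cyclic saddle point would add a loss of conjugation, with a further increment expected from the twisting of the aryl group. For the reaction energy the forecaster judged that trading a pi bond for a sigma bond should be favourable, and it thought that the ring and the lost conjugation would take back a part.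

For the energies, the level is ωB97M-V/def2-TZVP//B3LYP-D3(BJ)/def2-SVP in the gas phase and the energies are given in electronic energy, unless something else is named; a barrier is counted from the reactant at its lowest located minimum. The saddle point of the ring closure stands at a barrier of 29.1 kcal/mol in electronic energy above the reactant at its lowest located minimum at ωB97M-V/def2-TZVP//B3LYP-D3(BJ)/def2-SVP in the gas phase. On this height, the blind forecast of 31.0 kcal/mol for the barrier in electronic energy above the reactant at its lowest located minimum at ωB97M-V/def2-TZVP//B3LYP-D3(BJ)/def2-SVP in the gas phase was 1.9 kcal/mol too high, which counts as a hit. The two sides of the step are separated by a reaction energy in electronic energy between the separate, relaxed molecules of the two sides at ωB97M-V/def2-TZVP//B3LYP-D3(BJ)/def2-SVP in the gas phase that comes to -21.0 kcal/mol. The blind forecast of -16.0 kcal/mol for the reaction energy in electronic energy between the separate, relaxed molecules of the two sides at ωB97M-V/def2-TZVP//B3LYP-D3(BJ)/def2-SVP in the gas phase was 5.0 kcal/mol too high.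

The same saddle point can be quoted in other kinds of energy. With vibrations in their ground state, going from electronic energy to electronic energy with zero-point energy at B3LYP-D3(BJ)/def2-SVP in the gas phase moves the barrier, counted from the reactant at its lowest located minimum, by 0.2 kcal/mol, which counts as about the same. With thermal terms, going from electronic energy to enthalpy at B3LYP-D3(BJ)/def2-SVP in the gas phase moves the barrier, counted from the reactant at its lowest located minimum, by 0.9 kcal/mol, which counts as about the same. For the free energy, going from electronic energy to free energy (harmonic, 1 atm) at B3LYP-D3(BJ)/def2-SVP in the gas phase moves the barrier, counted from the reactant at its lowest located minimum, by 0.6 kcal/mol, which counts as about the same. With the other treatment of the low modes the calculation has a barrier of 29.7 kcal/mol in free energy (low modes after Grimme, 1 atm) above the reactant at its lowest located minimum at ωB97M-V/def2-TZVP//B3LYP-D3(BJ)/def2-SVP in the gas phase. The standard state of a free energy in a liquid phase is a fixed concentration of one mole per litre for every species, in place of a fixed pressure. In that standard state the closure has a barrier of 29.7 kcal/mol in free energy (harmonic, 1 M) above the reactant at its lowest located minimum at ωB97M-V/def2-TZVP//B3LYP-D3(BJ)/def2-SVP in the gas phase.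

Next come other levels on the same geometries: the barrier in electronic energy above the reactant at its lowest located minimum in the gas phase, always with the saddle point and the minima on both sides as optimised at B3LYP-D3(BJ)/def2-SVP, comes to 26.5 kcal/mol at B3LYP-D3(BJ)/def2-SVP, 28.7 kcal/mol at M06-2X/6-311+G(d,p), 25.7 kcal/mol at PBE0-D3(BJ)/def2-TZVP and 29.1 kcal/mol at ωB97M-V/def2-TZVP. Against the geometry's own level, in electronic energy in the gas phase, the change from B3LYP-D3(BJ)/def2-SVP to M06-2X/6-311+G(d,p)//B3LYP-D3(BJ)/def2-SVP raises the barrier, counted from the reactant at its lowest located minimum, by 2.2 kcal/mol. For the second functional, in electronic energy in the gas phase, the change from B3LYP-D3(BJ)/def2-SVP to PBE0-D3(BJ)/def2-TZVP//B3LYP-D3(BJ)/def2-SVP moves the barrier, counted from the reactant at its lowest located minimum, by 0.8 kcal/mol, which counts as about the same. The media come last. For acetonitrile, going from the gas phase to the SMD (solvation model based on density) continuum model of acetonitrile at B3LYP-D3(BJ)/def2-SVP, in electronic energy, moves the barrier, counted from the reactant at its lowest located minimum, by 0.9 kcal/mol, which counts as about the same. For toluene, going from the gas phase to the SMD (solvation model based on density) continuum model of toluene at B3LYP-D3(BJ)/def2-SVP, in electronic energy, moves the barrier, counted from the reactant at its lowest located minimum, by 0.8 kcal/mol, which counts as about the same.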